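Which groups sit at the reacting atoms of `CC(=O)c1ccc([C:9]#[N+:3][C-:2](C)[CH:7]=[CH2:8])cc1>>CC(=O)c1ccc([C:9]2=[N:3][C:2](C)=[CH:7][CH2:8]2)cc1`? C9 carries a phenyl ring, and the ring position opposite C9 holds an acetyl group. C2 carries a methyl group and the vinyl group, whose inner carbon C7 bears one hydrogen and whose methylene end C8 bears two. N3 links C9 to C2 and bears no group of its own. As drawn, from left to right, this step is a 1,5-electrocyclisation of a C-vinyl nitrile ylide.

Where do the charges and multiple bonds stand in the reactant? N3 carries the formal plus charge and C2 the formal minus charge. C9-N3 is drawn as a triple bond, C2-C7 as a single bond and C7-C8 as a double bond. The five atoms C9, N3, C2, C7 and C8 form an open chain, with C9 and C8 at its two ends.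

Which bonds change? The two ends of the chain join: C9-C8 forms. C7-C8 drops to a single bond, C2-C7 rises to a double bond, and C9-N3 drops to a double bond.

What is new in the product `CC(=O)c1ccc([C:9]2=[N:3][C:2](C)=[CH:7][CH2:8]2)cc1`? It has a five-membered ring of four carbons and one nitrogen. C9 now bears the phenyl ring and two ring bonds, and C8 is a ring methylene. N3 and C2 carry no formal charge.

Both barriers are electronic energies in the gas phase, counted from the reactant at its lowest located minimum, on geometries from B3LYP-D3(BJ)/def2-SVP. At B3LYP-D3(BJ)/def2-SVP this step's barrier is 11.6 kcal/mol, at B3LYP-D3(BJ)/def2-TZVP 11.2 kcal/mol: a move by -0.4 kcal/mol. Its class, 145 steps computed alike, has a median of -0.6 kcal/mol for that change, with eight of ten from -1.0 kcal/mol to -0.4 kcal/mol: this step lies at the upper edge of that span. For a next step computed alike, put the B3LYP-D3(BJ)/def2-TZVP barrier at the B3LYP-D3(BJ)/def2-SVP barrier plus the class's median, allowance 0.4 kcal/mol: eight of ten or more of the counted steps lay inside. On this step itself the barrier at B3LYP-D3(BJ)/def2-SVP lies 0.4 kcal/mol from the one at B3LYP-D3(BJ)/def2-TZVP; the median added brings it to 11.0 kcal/mol, 0.2 kcal/mol away: within the allowance. None of the 145 steps counted is this step.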